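`C[C:2]([CH3:5])=[O+:3][O-:4]`

Two methyl groups sit on C2, the central carbon of the carbonyl oxide `C[C:2]([CH3:5])=[O+:3][O-:4]`. One of them is C5, and H5 is one of its three hydrogens. C2 is doubly bonded to O3, which bears a formal positive charge, and O3 is joined to the end oxygen O4, which bears a formal negative charge.

What does the step do to these atoms? As drawn, the reaction is `C[C:2]([CH3:5])=[O+:3][O-:4]>>C[C:2](=[CH2:5])[O:3][OH:4]`. As drawn, from left to right, this step is a 1,4-shift of a hydrogen from the syn alkyl group of a carbonyl oxide to its end oxygen.

Which bonds change? The C5-H5 bond breaks and the O4-H5 bond forms. C2-C5 rises to a double bond, and C2-O3 drops to a single bond.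

What is new in the product? The product `[CH2:5]=[C:2](C)[O:3][OH:4]` is a hydroperoxide with a methylene end at C5, and O3 and O4 carry no formal charge.

Both barriers are electronic energies in the gas phase, counted from the reactant at its lowest located minimum, on geometries from B3LYP-D3(BJ)/def2-SVP. The barrier of this step: 16.2 kcal/mol at B3LYP-D3(BJ)/def2-SVP; 17.7 kcal/mol at B3LYP-D3(BJ)/def2-TZVP; the move, +1.5 kcal/mol. The class's own record, 63 steps computed alike: a median move of +1.4 kcal/mol, eight of ten from +0.6 kcal/mol to +1.8 kcal/mol: this step lies inside that span. The barrier at B3LYP-D3(BJ)/def2-TZVP of a next step computed alike is estimated by its barrier at B3LYP-D3(BJ)/def2-SVP with the class's median added, give or take 0.8 kcal/mol: eight of ten or more of the counted steps lay inside. On this step itself the barrier at B3LYP-D3(BJ)/def2-SVP lies 1.5 kcal/mol from the one at B3LYP-D3(BJ)/def2-TZVP; the median added brings it to 17.6 kcal/mol, 0.1 kcal/mol away: within the allowance. This step is itself among the 63 steps counted.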